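Which groups sit on or next to the reacting atoms of this step, `O=[C:3]=[NH:6].C=[CH:1][C:8](C)(N)[OH:2]>>C=[CH:1][C:3](=O)[NH2:6].C[C:8](N)=[O:2]`? What is called its class here: steps of two public data sets, computed anew, whose bonds form, break and change in order between the same elements and in the same pattern as this one's.

One molecule is isocyanic acid, `O=[C:3]=[NH:6]`. Its carbon C3 carries no hydrogen: it stands between a doubly bonded oxygen and the doubly bonded nitrogen N6, and N6 bears one hydrogen. The other molecule is `C=[CH:1][C:8](C)(N)[OH:2]`. Its carbon C8 carries four groups: a methyl group, an amino group, the hydroxyl oxygen O2 and the vinyl group through C1. O2 bears the hydrogen H2. C1 bears one hydrogen and is doubly bonded to a methylene end. No atom in either molecule carries a formal charge.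

Which bonds must break? Two do: C8-C1 breaks, and O2-H2 breaks.

Which bonds form? Two do: C3-C1 forms, and N6-H2 forms.

What becomes of the bonds that remain between reacting atoms? C8-O2 rises to a double bond, and C3-N6 drops to a single bond. The bonds from C8 to its methyl and amino groups and the bond from C3 to its oxygen stay as drawn.

How are the reacting atoms linked at the saddle point? C1, C3, N6, H2, O2 and C8, in that order, form a ring of six atoms.

What comes out? New in acrylamide, `C=[CH:1][C:3]([NH2:6])=O`, is the vinyl group on the carbonyl carbon C3, and N6 now bears two hydrogens. New in acetamide, `C[C:8](N)=[O:2]`, is the carbonyl group at C8.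

Both barriers are electronic energies in the gas phase, counted from the separated molecules, on geometries from B3LYP-D3(BJ)/def2-SVP. This step's barrier is 44.3 kcal/mol at B3LYP/def2-SVP and 38.5 kcal/mol at B3LYP-D3(BJ)/def2-SVP: it moves by -5.8 kcal/mol. Over 130 steps of the class, computed alike, that change has a median of -6.7 kcal/mol; its middle eight tenths run from -8.1 kcal/mol to -5.5 kcal/mol: this step lies inside that span. What to allow for on a next step of this class computed alike: 1.4 kcal/mol around the barrier at B3LYP/def2-SVP with the class's median added, as in eight of ten or more of these steps. For this step the sum is 37.6 kcal/mol and the barrier at B3LYP-D3(BJ)/def2-SVP 38.5 kcal/mol: 0.9 kcal/mol apart, within the allowance; taken as it is, the barrier at B3LYP/def2-SVP misses that at B3LYP-D3(BJ)/def2-SVP by 5.8 kcal/mol; this step is itself among the 130 steps counted.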